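Which bonds change in the step `C=C[C:4]([CH:7]=[CH2:8])=[O:1].C1[CH:9]=[CH:5]1>>C=C[C:4]1=[CH:7][CH2:8][C@@H:9]2C[C@@H:5]2[O:1]1`, and how high is its barrier?

The ring in which the bonds change holds six atoms at the transition state: O1, C4, C7, C8, C9 and C5, in that order around the ring, and the transition state is endo. Four of these atoms come from the ketone: the carbonyl oxygen O1, the carbonyl carbon C4, and the vinyl carbons C7 and C8. The other two, C9 and C5, are the doubly bonded carbons of cyclopropene. The ketone carries two vinyl groups on C4. One of them supplies C7 and C8, and the other stands unchanged in the product.

O1 and C8 are the two ends of the chain O1, C4, C7, C8, and C9 and C5 are the two ends of the cyclopropene double bond. End joins to end: C8-C9 forms and O1-C5 forms. These are the two new bonds, and no bond breaks as drawn. Inside the chain, C4-O1 drops to a single bond, C8-C7 drops to a single bond, and C7-C4 rises to a double bond. In the cyclopropene unit, C9-C5 drops to a single bond.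

The product therefore has no carbonyl group. O1 is bonded to the two carbons C4 and C5, and C8 is a methylene carbon between C7 and C9. The three-membered ring stays in place, with C9 and C5 still joined through the unlabelled methylene carbon. No hydrogen moves, and the product holds every atom of both reactants.

Energies are electronic, at B3LYP-D3(BJ)/def2-SVP; the barrier is counted from the complex of the two partners; each number in a solvent rests on single points at the gas-phase geometries and is set against the gas phase; 0.5 kcal/mol or less counts as about the same. For this step the calculation gives a barrier of 9.2 kcal/mol in the gas phase. None of the four media moves the barrier by more than 0.5 kcal/mol: acetonitrile up 0.4 in the conductor-like model and up 0.5 in SMD, toluene up 0.2 and up 0.3: all four count as about the same as in the gas phase. The charges are IAO charges. The labelled atoms are the carbonyl oxygen O1, the carbonyl carbon C4, the vinyl carbons C7 and C8, and the ring carbons C9 and C5; at them C8-C9 and O1-C5 form, C7-C4 rises to a double bond, and C8-C7, C4-O1 and C9-C5 drop to single bonds. At the transition state the labelled atoms bear about as much charge, signs aside, as at the reactant end of the path: within 0.10 e. Of every 100 of the 8,461 steps computed alike whose labelled atoms bear about as much charge, signs aside, at the transition state, within 0.10 e, acetonitrile in the conductor-like model lowers the barrier in 54, leaves it about the same in 33 and raises it in 13: this step is one of the 33 with about the same barrier; in SMD acetonitrile leaves this step's barrier about the same.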